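What is the barrier of this ylide step, and how far does the number differ from one level of theory to another?

Let us start from the drawing: `CO[C:8](=O)[CH-:3][N+:6](C)(C)[CH2:1][C:7](C)=[CH2:5]>>CO[C:8](=O)[C@H:3]([CH2:5][C:7](C)=[CH2:1])[N:6](C)C`. On the left, C3 carries the formal negative charge. It bears one hydrogen and two further neighbours: the ester carbon C8, with its methoxy group and carbonyl oxygen, and N6, which carries the formal positive charge. N6 also holds two methyl groups and the methylene carbon C1. Next to C1 stands C7, which bears a methyl group and a double bond to the methylene end C5. The carbon with the negative charge and the far end of the alkene belong to one molecule, linked through N6, C1 and C7. On the right, N6 is a neutral amine with its two methyl groups, and C3 holds N6, C8, its hydrogen and now C5. Reading the two sides against each other, C5-C3 forms and C1-N6 breaks, while C7-C1 rises to a double bond and C5-C7 drops to a single bond. The step drawn here, read from left to right, is a [2,3]-sigmatropic rearrangement of an allylic sulfonium or ammonium ylide.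

The saddle point and the minima on both sides were optimised at B3LYP-D3(BJ)/def2-SVP in the gas phase, and every other level here is a single point on those structures. Now the open questions. How high does the saddle point lie above the reactant, and how much energy separates the two sides? How far do those numbers differ when the level changes?

For the answers, what follows is electronic energy at B3LYP-D3(BJ)/def2-SVP in the gas phase wherever nothing else is named, with each barrier counted from the reactant at its lowest located minimum. The calculation finds a barrier in electronic energy above the reactant at its lowest located minimum at B3LYP-D3(BJ)/def2-SVP in the gas phase that comes to 7.5 kcal/mol. For the two sides it gives a -38.1 kcal/mol reaction energy in electronic energy between the separate, relaxed molecules of the two sides at B3LYP-D3(BJ)/def2-SVP in the gas phase.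

Take the same functional with another basis set next. Here the saddle point comes out with a barrier in electronic energy above the reactant at its lowest located minimum at B3LYP-D3(BJ)/def2-TZVP//B3LYP-D3(BJ)/def2-SVP in the gas phase that comes to 7.1 kcal/mol. Between the two sides stands a -36.3 kcal/mol reaction energy in electronic energy between the separate, relaxed molecules of the two sides at B3LYP-D3(BJ)/def2-TZVP//B3LYP-D3(BJ)/def2-SVP in the gas phase. In electronic energy in the gas phase, the change from B3LYP-D3(BJ)/def2-SVP to B3LYP-D3(BJ)/def2-TZVP//B3LYP-D3(BJ)/def2-SVP moves the barrier, counted from the reactant at its lowest located minimum, by 0.4 kcal/mol, which counts as about the same.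

The next level has a basis set of its own as well. On the same structures it yields a barrier in electronic energy above the reactant at its lowest located minimum at B3LYP/6-31G(d)//B3LYP-D3(BJ)/def2-SVP in the gas phase that comes to 7.2 kcal/mol. The two sides are separated by a -40.3 kcal/mol reaction energy in electronic energy between the separate, relaxed molecules of the two sides at B3LYP/6-31G(d)//B3LYP-D3(BJ)/def2-SVP in the gas phase. In electronic energy in the gas phase, the change from B3LYP-D3(BJ)/def2-SVP to B3LYP/6-31G(d)//B3LYP-D3(BJ)/def2-SVP moves the barrier, counted from the reactant at its lowest located minimum, by 0.3 kcal/mol, which counts as about the same.

The last level changes functional and basis set alike. Its computed saddle point stands at a barrier in electronic energy above the reactant at its lowest located minimum at ωB97X-D/6-311+G(d,p)//B3LYP-D3(BJ)/def2-SVP in the gas phase that comes to 13.9 kcal/mol. For the two sides there is a -38.1 kcal/mol reaction energy in electronic energy between the separate, relaxed molecules of the two sides at ωB97X-D/6-311+G(d,p)//B3LYP-D3(BJ)/def2-SVP in the gas phase. In electronic energy in the gas phase, the change from B3LYP-D3(BJ)/def2-SVP to ωB97X-D/6-311+G(d,p)//B3LYP-D3(BJ)/def2-SVP raises the barrier, counted from the reactant at its lowest located minimum, by 6.4 kcal/mol.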